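Let us put the step on the board: `CCC[NH2+:11][C@:6](OC)(C(C)(C)n1cc(-c2nc(-c3ccc(F)cc3)c(-c3ccncc3)n2C)nn1)[O-:9].c1cc[nH:4][c:2](=[O:8])c1>>CCC[NH:11][C@:6](OC)(C(C)(C)n1cc(-c2nc(-c3ccc(F)cc3)c(-c3ccncc3)n2C)nn1)[OH:9].c1cc[n:4][c:2]([OH:8])c1`. The forecaster reasoned that charge separation across the neighbouring ammonium and alkoxide centres would be very costly in the gas phase.

Before we follow that thought, we read the drawing. In the substrate, C6 carries O9, N11, a methoxy group and a dimethyl-substituted carbon bearing a triazole. N11 has a formal positive charge and bears H11, along with a propyl chain. O9 has a formal negative charge. The pyridone is a six-membered ring. In it, N4 bears H4 and C2 carries O8 through a drawn double bond. As drawn, the step is a proton relay by way of 2-pyridone which converts a zwitterionic tetrahedral adduct into the neutral one. Two bonds form, O9-H4 and H11-O8, and two break, N11-H11 and N4-H4. In the products, N11 is neutral, O9 bears the former H4, and O8 bears the former H11 on a ring whose N4 carries no hydrogen.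

Now back to the forecaster. It argued that the alkoxide would be far more basic than the pyridone nitrogen anion in this setting. The forecaster expected the transfer of H4 to O9 to come first because the charged oxygen would be the strongest driving force. The forecaster pictured H4 as shared at the saddle point, with its contact to O9 drawn in. The forecaster expected N11-H11 to stretch only slightly at the transition state because the ammonium proton would move later, after the pyridone had developed anionic character. The barrier should mostly reflect a tightening of the ring of weak contacts between the partners rather than any intrinsic difficulty in moving the protons.

With those thoughts on the left of the board, we turn to the right-hand side. A neural network potential named OrbMol v2 produced the coordinates and energies. One thing to fix before we write any energy: gas-phase electronic energy is meant, measured from the minimum on the reactant side; at the reactant end the molecules lie together as one complex. For the whole step we write down a -2.7 kcal/mol reaction energy, from start to end of the path, the products staying together as one complex. The climb to the saddle point comes out as a barrier of 5.8 kcal/mol. The blind forecast of 3.0 kcal/mol for the barrier lies 2.8 kcal/mol under the calculated value. The start is one located arrangement of the partners, in one conformer, which need not be the lowest.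

Now we look at the atoms themselves. GFN2-xTB gave the Wiberg bond orders. Take H4, bonded to N4 in the reactant and to O9 in the product. Set N4-H4 measuring 1.05 Å at the reactant end beside N4-H4 of length 1.38 Å at the saddle. On the oxygen side the computation returns O9-H4 measuring 1.13 Å at the transition state. The guess of 1.20 Å for O9-H4 is 0.07 Å longer than the calculated value. The product has O9-H4 measuring 0.99 Å in the path's last minimum.

Next we take H11, bonded to N11 in the reactant and to O8 in the product. We begin on the oxygen side, where the optimised structure shows H11-O8 at 1.43 Å at the transition state. The product has H11-O8 of length 0.99 Å at the end of the path. Comparing the two bonds that form, O9-H4 at the transition state, 1.13 Å, is shorter than H11-O8, 1.43 Å.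

We add the bond orders beneath these lengths. For the two bonds to H4 we write an O9-H4 bond order of 0.54 in the transition structure and an N4-H4 bond order of 0.32. For the two bonds to H11 we write an H11-O8 bond order of 0.24 and an N11-H11 bond order of 0.64. Two bonds between heavy atoms carry numbers of their own, a C6-O9 bond order of 1.11 and an O8-C2 bond order of 1.35.

One length remains open on the board, the bond from N11 to H11. Set N11-H11 measuring 1.04 Å at the path's start beside an N11-H11 separation of 1.13 Å at the saddle. The guess of 1.12 Å for N11-H11 is 0.01 Å shorter than the calculated value. The potential was trained to match ωB97M-V in def2-TZVPD. To agree with DFT on steps of this kind, the energy of the saddle point was lowered by three tenths of a kcal/mol. Zero-point energy is missing from the electronic energies, and a hydrogen moves in this step.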